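What barrier does the step `C[C:8](=[O:2])/[C:6](N)=[C:7](/C)O>>C[C:8]1=[C:6](N)[C:7](C)(O)[O:2]1` have in each of two kinds of calculation, where does it stand among steps of its class, and what is to be allowed for on a next step of that class? As drawn, C8 carries a methyl group and the carbonyl oxygen O2, its neighbour C6 carries an amino group, and C7 carries a methyl group and a hydroxyl group. Sorted by what happens to the bonds, this step stands with steps that start from one molecule, from a public data set, recomputed alike, in which likewise a carbon-oxygen bond forms, a carbon-carbon single bond becomes a double bond, a carbon-carbon double bond becomes a single bond and a carbon-oxygen double bond becomes a single bond. In the steps of one class the same bonds change and the same ones share an atom; the members have at most 9 non-hydrogen atoms. The reactant is an open-chain enol: C6 and C7 share the carbon-carbon double bond, and C6 is joined by a single bond to the ketone carbon C8. The new bond C7-O2 forms between the carbonyl oxygen and the enol carbon that bears the hydroxyl group. C6-C7 drops to a single bond, C6-C8 rises to a double bond and C8-O2 drops to a single bond. At the saddle point the reacting atoms C6, C7, C8 and O2 form a ring of four atoms. The product is a ring of three carbons and one oxygen, in which C7 bears its methyl and hydroxyl groups beside two ring bonds, and the ring double bond joins C6, with its amino group, to C8, with its methyl group and O2. Gas phase, electronic energies, barriers from the minimum at the reactant end of the path; the geometries come from B3LYP-D3(BJ)/def2-SVP. 41.7 kcal/mol at B3LYP-D3(BJ)/def2-SVP, 41.1 kcal/mol at ωB97M-V/def2-TZVP: this step's barrier moves by -0.6 kcal/mol between the two. Its class, 123 steps computed alike, has a median of -2.1 kcal/mol for that change, with eight of ten from -4.3 kcal/mol to -0.6 kcal/mol: this step lies at the upper edge of that span. Here the allowance outweighs the class's median move, -2.1 kcal/mol; the barrier at ωB97M-V/def2-TZVP of a next step computed alike is estimated by its barrier at B3LYP-D3(BJ)/def2-SVP with the class's median added, give or take 2.2 kcal/mol: it held in eight of ten or more of these steps. This step's own barriers, 41.7 kcal/mol at B3LYP-D3(BJ)/def2-SVP and 41.1 kcal/mol at ωB97M-V/def2-TZVP, differ by 0.6 kcal/mol; adding the median gives 39.6 kcal/mol and leaves 1.5 kcal/mol: within the allowance; here the barrier at B3LYP-D3(BJ)/def2-SVP taken as it is lies nearer than the sum. This step is one of the 123 steps counted.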